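`[Cl:1][C:5][Cl:7].CCOC(=O)C[C:9]#[CH:2]`

Look first at what stands on the reacting atoms. C5 carries two chlorines and nothing else, C2 carries one hydrogen, and C9 carries a methylene group that leads on to an ester group. The step as drawn is `[Cl:1][C:5][Cl:7].CCOC(=O)C[C:9]#[CH:2]>>CCOC(=O)C[C:9]1=[CH:2][C@:5]1([Cl:1])[Cl:7]`. As drawn, from left to right, this step is an addition of a singlet carbene to an alkyne (a cyclopropene forms). C5-C2 and C5-C9 are new bonds, and C2-C9 drops to a double bond.

What should such a step cost? The forecaster reasoned that the chlorines would donate lone-pair density into the empty orbital of the carbene and leave it less reactive. It thought that a terminal alkyne would be a poorer partner than an alkene, with a tighter pi bond. It expected the remote ester group to help or hinder very little. It concluded that a real barrier should remain. And how much energy should come out? The forecaster reasoned that two new carbon-carbon single bonds would outweigh the lost pi bond and the price of a three-membered ring holding a double bond. It argued that using up a high-energy carbene should carry the step clearly downhill.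

Which energy, and from which zero? The level is ωB97M-V/def2-TZVP//B3LYP-D3(BJ)/def2-SVP in the gas phase and the energies are given in electronic energy, unless something else is named; a barrier is counted from the separated molecules. How high is the saddle point on that count? The calculation finds a barrier in electronic energy above the separated molecules at ωB97M-V/def2-TZVP//B3LYP-D3(BJ)/def2-SVP in the gas phase that comes to 3.0 kcal/mol. The blind forecast of 9.0 kcal/mol for the barrier in electronic energy above the separated molecules at ωB97M-V/def2-TZVP//B3LYP-D3(BJ)/def2-SVP in the gas phase was 6.0 kcal/mol too high. What separates the two sides of the reaction? The computed balance is a -67.4 kcal/mol reaction energy in electronic energy between the separate, relaxed molecules of the two sides at ωB97M-V/def2-TZVP//B3LYP-D3(BJ)/def2-SVP in the gas phase. The blind forecast of -42.0 kcal/mol for the reaction energy in electronic energy between the separate, relaxed molecules of the two sides at ωB97M-V/def2-TZVP//B3LYP-D3(BJ)/def2-SVP in the gas phase was 25.4 kcal/mol too high.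

Does the barrier stay put once the molecules vibrate? Zero-point energy is the vibrational energy that a molecule keeps even in its lowest state. With that term included, the saddle point stands at a barrier in electronic energy with zero-point energy above the separated molecules at ωB97M-V/def2-TZVP//B3LYP-D3(BJ)/def2-SVP in the gas phase that comes to 3.9 kcal/mol. Enthalpy comes next, with a barrier in enthalpy above the separated molecules at ωB97M-V/def2-TZVP//B3LYP-D3(BJ)/def2-SVP in the gas phase that comes to 3.6 kcal/mol. What of free energy? Here the calculation arrives at a barrier in free energy (harmonic, 1 atm) above the separated molecules at ωB97M-V/def2-TZVP//B3LYP-D3(BJ)/def2-SVP in the gas phase that comes to 15.7 kcal/mol. Does the treatment of the low modes matter? Handling them separately gives a barrier in free energy (low modes after Grimme, 1 atm) above the separated molecules at ωB97M-V/def2-TZVP//B3LYP-D3(BJ)/def2-SVP in the gas phase that comes to 16.5 kcal/mol. The standard state remains to be asked about. The harmonic route then gives a barrier in free energy (harmonic, 1 M) above the separated molecules at ωB97M-V/def2-TZVP//B3LYP-D3(BJ)/def2-SVP in the gas phase that comes to 13.8 kcal/mol. The low-mode route gives a barrier in free energy (low modes after Grimme, 1 M) above the separated molecules at ωB97M-V/def2-TZVP//B3LYP-D3(BJ)/def2-SVP in the gas phase that comes to 14.6 kcal/mol.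

One question is left: where does the count start? The two partners can form a complex, and that is a second zero. Counted from there, the calculation has a barrier in electronic energy above the complex of the two partners at ωB97M-V/def2-TZVP//B3LYP-D3(BJ)/def2-SVP in the gas phase that comes to 8.1 kcal/mol. The same zero carries a barrier in free energy (harmonic, 1 atm) above the complex of the two partners at ωB97M-V/def2-TZVP//B3LYP-D3(BJ)/def2-SVP in the gas phase that comes to 10.0 kcal/mol.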